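`C[C@@H:2]1[CH:8]=[C:3](Cl)[CH2:4][C:9](=O)[O:5]1`

The methyl group sits on C2, the one stereocentre of the reactant, and that carbon also carries a hydrogen and is bonded to the ring oxygen O5. The chlorine atom sits on C3, a carbon of the ring double bond. The other carbon of that double bond, C8, carries a hydrogen and stands next to C2. C4 is a methylene carbon between C3 and the carbonyl carbon C9, and C9 carries the carbonyl oxygen outside the ring and is bonded to O5. The reactant `C[C@@H:2]1[CH:8]=[C:3](Cl)[CH2:4][C:9](=O)[O:5]1` is drawn as a six-membered ring of five carbons and one oxygen.

The reaction as drawn is `C[C@@H:2]1[CH:8]=[C:3](Cl)[CH2:4][C:9](=O)[O:5]1>>C/[CH:2]=[CH:8]/[C:3](Cl)=[CH2:4].O=[C:9]=[O:5]`. One ring gives two separate molecules, and the ring is cut at two places. C4-C9 breaks, and C2-O5 breaks. The atoms C9 and O5 leave with the carbonyl oxygen as carbon dioxide, `O=[C:9]=[O:5]`, in which O5-C9 rises to a double bond. The four carbons that remain make up an open chain, the diene `[CH2:4]=[C:3](Cl)/[CH:8]=[CH:2]/C`. In this chain C4-C3 rises to a double bond, C8-C2 rises to a double bond, and C3-C8 drops to a single bond. The chlorine atom stays on C3, which is now an inner carbon of the diene and stands next to the methylene end C4. The methyl group stays on C2, the other end of the diene, and C2 is no longer a stereocentre, being a carbon of a double bond. C8, the second inner carbon, keeps its hydrogen and joins the two double bonds through its link to C3.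

For this reaction's class there is a card, counted over 53 reactions that we computed ourselves; as drawn, each is a retro-hetero-Diels-Alder loss of carbon dioxide from a 3,6-dihydro-2-pyranone to a diene, and each has a path that joins its two ends; all of them are computed here along the path that forms the new stereogenic double bond in the (E) form, and start from a 3,6-dihydro-2-pyranone with groups at position 6 and on the double bond. A barrier counts from the minimum at the reactant end of the path; all energies are electronic, at ωB97M-V/def2-TZVP//B3LYP-D3(BJ)/def2-SVP in the gas phase. The card's barriers have a median of 40.6 kcal/mol; eight of ten lie between 36.3 kcal/mol and 50.2 kcal/mol. As an estimate for a member left out, the median of the others has a mean absolute error of 4.9 kcal/mol; for 21% of the members it lies within two kcal/mol. Made without this reaction, the estimate is 40.7 kcal/mol. The barrier from the calculation itself is 40.4 kcal/mol. That lies inside the span of the card's middle eight tenths. The estimate came out 0.3 kcal/mol too high, a miss smaller than the card's mean error of 4.9 kcal/mol. At the saddle point, C4-C9: between 1.69 Å and 1.81 Å in eight of ten of the card's reactions, 1.74 Å by the card's estimate, 1.74 Å in the calculation; C2-O5: between 2.20 Å and 2.26 Å in eight of ten of the card's reactions, 2.24 Å by the card's estimate, 2.22 Å in the calculation. By how far its bonds have changed, this is a central transition state.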